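Both reactions start from the same dipole, `[CH2:8]=[O+:2][O-:1]`, whose methylene end is C8, whose middle atom is O2 and whose terminal oxygen is O1. The alkene partner is `[CH2:9]=[CH:4]OC(C)=O` in one member and `[CH2:9]=[CH:4]C1CC1` in the other. Each alkene has an unsubstituted end, C9, and a substituted carbon, C4, and the single change sits on C4: an acetoxy group bound through its ester oxygen, or a cyclopropyl group bound through a ring carbon. The acetoxy member runs as `[CH2:8]=[O+:2][O-:1].CC(=O)O[CH:4]=[CH2:9]>>CC(=O)O[C@@H:4]1[O:1][O:2][CH2:8][CH2:9]1`, the cyclopropyl member as `[CH2:8]=[O+:2][O-:1].C1CC1[CH:4]=[CH2:9]>>C1CC1[C@H:4]1[O:1][O:2][CH2:8][CH2:9]1`. In both, C8-C9 forms and O1-C4 forms, C8-O2 drops to a single bond and C4-C9 drops to a single bond. The varied group stands on an atom that acquires a bond and next to C9, the other alkene atom.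

From these structures the forecaster reasoned that the lone pair of the ester oxygen would push density onto C9. It reasoned that this would raise the donating orbital of the alkene, although the carbonyl would pull some of that donation back. The cyclopropyl ring was thought to donate more weakly, through its bent bonds alone. The forecaster concluded that the acetoxy member should have the lower barrier, and it guessed the size of the gap. Unless something else is named, an energy here is an electronic energy at ωB97M-V/def2-TZVP on geometries from B3LYP-D3(BJ)/def2-SVP in the gas phase, and a barrier is counted from the separated molecules. Concerning the order of the two members, the blind forecast that the acetoxy member would have the lower barrier holds: the barrier in electronic energy above the separated molecules at ωB97M-V/def2-TZVP//B3LYP-D3(BJ)/def2-SVP in the gas phase for the cyclopropyl member, -2.8 kcal/mol, is higher than that for the acetoxy member, -4.9 kcal/mol. The blind forecast of 1.5 kcal/mol for the gap by which the acetoxy member would lie below the other, both barriers taken in electronic energy above the separated molecules at ωB97M-V/def2-TZVP//B3LYP-D3(BJ)/def2-SVP in the gas phase, came out 0.6 kcal/mol too small, which counts as a hit.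

With the acetoxy group in place of the cyclopropyl group on C4, the barrier in electronic energy above the separated molecules at ωB97M-V/def2-TZVP//B3LYP-D3(BJ)/def2-SVP in the gas phase of the acetoxy member lies 2.1 kcal/mol below that of the cyclopropyl member.

What do the two transition states look like? The bond orders are of Wiberg's kind, in the IAO basis and the charges are IAO charges, at B3LYP-D3(BJ)/def2-SVP. The transition state is early in both members. The atom to look at next is C4, which carries the varied group. At this atom, the charge on C4 at the transition state of the cyclopropyl member, -0.05 e, is more negative than that at the transition state of the acetoxy member, 0.12 e. Its neighbour C9 is the alkene end of the bond to C8, and there the charge on C9 at the transition state of the cyclopropyl member, -0.32 e, is more positive than that at the transition state of the acetoxy member, -0.36 e. Turning to the dipole end and the bonds themselves, the two members are about the same in the mean share of their change in bond order that the two forming bonds have made, the charge on C8, the charge on O1 and the synchronicity, all at the transition state. The step ends in the rings `CC(=O)O[C@H]1CCOO1` and `C1C[C@@H](C2CC2)OO1`, and the reaction energy in electronic energy between the separate, relaxed molecules of the two sides at ωB97M-V/def2-TZVP//B3LYP-D3(BJ)/def2-SVP in the gas phase for the acetoxy member, -76.5 kcal/mol, is lower than that for the cyclopropyl member, -72.0 kcal/mol. The barriers at the geometry's own level complete the comparison: the barrier in electronic energy above the separated molecules at B3LYP-D3(BJ)/def2-SVP in the gas phase for the cyclopropyl member, -6.7 kcal/mol, and that for the acetoxy member, -7.6 kcal/mol, are about the same.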